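`C[C@@H:7]1[CH:2]=[C:5](F)[CH2:1][S:8]1(=O)=O>>C/[CH:7]=[CH:2]/[C:5](F)=[CH2:1].O=[S:8]=O`

`C[C@@H:7]1[CH:2]=[C:5](c2ccc(Cl)cc2)[CH2:1][S:8]1(=O)=O>>C/[CH:7]=[CH:2]/[C:5](c1ccc(Cl)cc1)=[CH2:1].O=[S:8]=O`

As drawn, from left to right, either reaction is a cheletropic loss of sulfur dioxide from a 3-sulfolene to a diene.

The single change between the two structures is the group on C5: a fluorine atom in the fluoro member, a 4-chlorophenyl ring in the 4-chlorophenyl member. Everything else in the two reactants is drawn alike. Each reactant is a five-membered ring of four carbon atoms and one sulfur atom, and that sulfur atom carries two oxygen atoms. Around the ring, S8 is bonded to C7, a stereocentre bearing a methyl group and one hydrogen. C7 is bonded to C2, C2 is joined to C5 by the ring's double bond, and C5 is bonded to C1, a methylene carbon that closes the ring at S8.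

In both members, two bonds break, C7-S8 and C1-S8, and no bond forms between atoms that were unconnected. The C2-C5 bond drops to a single bond, while C7-C2 and C5-C1 each rise to a double bond. The varied group therefore stands on an atom that keeps all its neighbours: C5 is next to C1, which loses its bond to S8, and C2 separates it from C7, the other atom that loses a bond to S8. The products are sulfur dioxide, which holds S8 and its two oxygen atoms, and an open-chain diene. In that diene, C1 is a methylene end, C5 bears the varied group, and C7 bears the methyl group.

Both levels use one set of geometries, optimised at B3LYP-D3(BJ)/def2-SVP; no lower barrier is named where the two lie within 1.0 kcal/mol; the numbers compared are electronic energies in the gas phase; the zero of both barriers is the reactant at its lowest located minimum.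

The barriers at B3LYP/def2-SVP are 17.2 kcal/mol for the fluoro member and 19.2 kcal/mol for the 4-chlorophenyl member, a gap of 2.0 kcal/mol with the fluoro member as the lower.

At B3LYP-D3(BJ)/def2-SVP, the fluoro member has a barrier of 18.2 kcal/mol and the 4-chlorophenyl member one of 19.3 kcal/mol; the gap is 1.1 kcal/mol, and the lower barrier is the fluoro member's.

Set against B3LYP/def2-SVP, B3LYP-D3(BJ)/def2-SVP moves the fluoro member's barrier by +1.0 kcal/mol and the 4-chlorophenyl member's by +0.1 kcal/mol; taken as the 4-chlorophenyl member's barrier less the fluoro member's, the gap is +2.0 kcal/mol at B3LYP/def2-SVP and +1.1 kcal/mol at B3LYP-D3(BJ)/def2-SVP, a move of 0.9 kcal/mol.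

Among 397 counted pairs that 293 reactions of the class form, a gap moves by 0.5 kcal/mol in the median where a barrier moves by 0.7 kcal/mol (sizes alone), and by 1.1 kcal/mol or less in eight pairs of ten; where the gap is called at B3LYP/def2-SVP, in 246 pairs, the order holds at B3LYP-D3(BJ)/def2-SVP in 192, turns in none and is too close to call in 54; the count takes in this pair too.

Turning to a further pair of the class, the gap at B3LYP-D3(BJ)/def2-SVP is estimated as the gap at B3LYP/def2-SVP, plus or minus 1.1 kcal/mol in eight cases of ten; against a gap's 0.5 kcal/mol, a barrier's own median move is 0.7 kcal/mol: more, but not twice as much; what is counted is what the change of level does to a pair's gap, not the error of either level.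

This pair's gap moves by 0.9 kcal/mol, within the allowance of 1.1 kcal/mol; and the order stands: the lower barrier is the fluoro member's at B3LYP/def2-SVP and at B3LYP-D3(BJ)/def2-SVP.

How often such an estimate holds was counted on some computed cases of the class; for further cases it may hold less often.

The barriers are better taken from ωB97M-V/def2-TZVP, which on the same geometries gives 31.2 kcal/mol for the fluoro member and 32.4 kcal/mol for the 4-chlorophenyl member.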